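Which bonds change between the alkene and the peracid of this step, what barrier do two kinds of calculation give it, where does it stand among the steps of its class, and what is to be allowed for on a next step of that class? On the alkene `C/[CH:7]=[CH:1]/CC#N`, C7 bears a methyl group and C1 a cyanomethyl group, each carbon also bearing one hydrogen, and the two groups are drawn trans across the C7-C1 double bond. In the peracid `N#Cc1cccc([C:3](=[O:10])[O:4][OH:6])c1`, a benzene ring carries a cyano group meta to the peroxy acid group. That group runs from the carbonyl carbon C3, doubly bonded to O10, through O4 to O6, and O6 carries H6. Written out in full, the step is `C/[CH:7]=[CH:1]/CC#N.N#Cc1cccc([C:3](=[O:10])[O:4][OH:6])c1>>C[C@@H:7]1[C@@H:1](CC#N)[O:6]1.N#Cc1cccc([C:3]([OH:10])=[O:4])c1`. The step drawn here, read from left to right, is an epoxidation of an alkene by a peracid (the Prilezhaev reaction).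

O6 is the atom handed to the alkene. It starts with bonds to O4 and H6, and it ends with bonds to C7 and C1. C7-O6 forms, C1-O6 forms, and the C7-C1 double bond drops to a single bond. O6-O4 breaks. O6-H6 breaks, and H6 passes to the carbonyl oxygen, where the new bond is H6-O10. C3-O10 drops to a single bond, and O4-C3 rises to a double bond. Neither cyano group appears among the bonds that change. What is new in `C[C@H:7]1[O:6][C@@H:1]1CC#N` is a three-membered ring of C7, C1 and O6, with the methyl group on C7 and the cyanomethyl group on C1. What is new in `N#Cc1cccc([C:3](=[O:4])[OH:10])c1` is the carboxylic acid group at C3, in which O10 bears the former H6 and O4 is the carbonyl oxygen.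

Counted from the separated molecules: electronic energies, gas phase, geometries from B3LYP-D3(BJ)/def2-SVP throughout. At M06-2X/def2-TZVP this step's barrier is 25.9 kcal/mol, at ωB97M-V/def2-TZVP 21.4 kcal/mol: a move by -4.5 kcal/mol. The 176 steps of its class computed alike show -3.9 kcal/mol in the median for that change, eight of ten between -4.4 kcal/mol and -3.1 kcal/mol: this step lies under the lower end of that span. What to allow for on a next step of this class computed alike: 0.8 kcal/mol around the barrier at M06-2X/def2-TZVP with the class's median added, as in eight of ten or more of these steps. On this step itself 25.9 kcal/mol with the median added gives 22.0 kcal/mol, 0.6 kcal/mol from the 21.4 kcal/mol at ωB97M-V/def2-TZVP: within that allowance; that allowance is the span's longer side: a step can lie beyond the nearer end of the span and within the allowance; taken as it is, the barrier at M06-2X/def2-TZVP misses that at ωB97M-V/def2-TZVP by 4.5 kcal/mol; this step is one of the 176 steps counted.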